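`Fc1ccccc1[C:4]#[N+:9][S-:7].COC[C:6]#[CH:5]`

Let us start with what is on the board. Both reactions use the same nitrile sulfide, `Fc1ccccc1[C:4]#[N+:9][S-:7]`: C4 carries a fluorinated phenyl ring and is joined to N9, and N9 is joined to S7. The fluorine sits on the ring carbon next to the one that holds C4. The other partner is a terminal alkyne, with a hydrogen on C5 and the varied group on C6. In one member that alkyne is `[CH:5]#[C:6]COC`, and we call this the methoxymethyl member; in the other it is `[CH:5]#[C:6]c1ccoc1`, the 3-furyl member. Two bonds form, C4-C5 and S7-C6. The product is a five-membered ring. The change sits directly on C6, an atom that gains a bond, and C5 next to it keeps its hydrogen.

What would a chemist with only these structures say? The forecaster reasoned that a group on C6 able to spread electron density by conjugation would lower the transition state relative to the separated molecules. The pi system of the 3-furyl ring should delocalise whatever charge or spin builds at C6. The forecaster judged that the methoxymethyl group would offer no conjugation with the triple bond. The forecaster expected the 3-furyl member to have the lower barrier, and it guessed a size for the gap.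

Before any energy, our convention: barriers are counted from the separated molecules; unless something else is named they are given in electronic energy, in the gas phase, at ωB97M-V/def2-TZVP//B3LYP-D3(BJ)/def2-SVP. On the direction of the effect, the blind forecast that the 3-furyl member would have the lower barrier does not hold: the barrier in electronic energy above the separated molecules at ωB97M-V/def2-TZVP//B3LYP-D3(BJ)/def2-SVP in the gas phase for the methoxymethyl member, 9.1 kcal/mol, is lower than that for the 3-furyl member, 11.8 kcal/mol. The blind forecast of 1.8 kcal/mol for the gap by which the 3-furyl member would lie below the other, both barriers taken in electronic energy above the separated molecules at ωB97M-V/def2-TZVP//B3LYP-D3(BJ)/def2-SVP in the gas phase, came out 4.5 kcal/mol too large. With the methoxymethyl group swapped for the 3-furyl ring on C6, the barrier in electronic energy above the separated molecules at ωB97M-V/def2-TZVP//B3LYP-D3(BJ)/def2-SVP in the gas phase of the 3-furyl member lies 2.7 kcal/mol above that of the methoxymethyl member.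

Now we look at the two transition states, and our yardsticks come with them: the charges are IAO charges and the bond orders are of Wiberg's kind, in the IAO basis, at B3LYP-D3(BJ)/def2-SVP. The group stands on C6. The bond to ask about is S7-C6, and then C4-C5, along with the charges on the atoms they join. We begin with the place on the path: the transition state is early in both members. Bond by bond and atom by atom, the two members are about the same in the share of its change in bond order that C4-C5 has made, the share of its change in bond order that S7-C6 has made, the charge on C4, the charge on S7, the charge on C5 and the charge on C6, all at the transition state.

Where does the step end? The reaction energy in electronic energy between the separate, relaxed molecules of the two sides at ωB97M-V/def2-TZVP//B3LYP-D3(BJ)/def2-SVP in the gas phase for the 3-furyl member, -87.3 kcal/mol, is higher than that for the methoxymethyl member, -88.9 kcal/mol. Finally, from the level that produced the geometries, the barrier in electronic energy above the separated molecules at B3LYP-D3(BJ)/def2-SVP in the gas phase for the methoxymethyl member, 5.5 kcal/mol, is lower than that for the 3-furyl member, 7.7 kcal/mol.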